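`Clc1ccc([N:8]=[N+:2]=[N-:3])cc1.C[C:1](C)=[CH:7]CC#N`

Five atoms make up the ring in which the bonds change: N8, N2 and N3 of the azide, C1 and C7 of the alkene. The reaction as drawn is `Clc1ccc([N:8]=[N+:2]=[N-:3])cc1.C[C:1](C)=[CH:7]CC#N>>C[C:1]1(C)[N:3]=[N:2][N:8](c2ccc(Cl)cc2)[C@H:7]1CC#N`. The step drawn here, read from left to right, is a 1,3-dipolar cycloaddition of an azide to an alkene.

Start with who carries what. N8 holds the benzene ring, with a chlorine straight across that ring from it. N2 stands in the middle of the azide, and N3 is its end atom. C1 carries two methyl groups. C7 carries one hydrogen and a methylene group that leads on to the cyano group. Two bonds form: N8-C7 and N3-C1. They join the two ends of the azide to the two carbons of the alkene, and that closes the ring. In the product the ring runs C1, N3, N2, N8, C7 and back to C1.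

For the numbers to come, bond orders are Wiberg bond orders in the IAO basis. As drawn, C7-C1 drops to a single bond, and N8-N2 drops to a single bond. The azide is drawn with a plus charge on N2 and a minus charge on N3, and the product is drawn neutral at every atom. In the product C7 has four different groups on it: a hydrogen, N8, C1 and the methylene group.

What a chemist planning this step wants from the calculation is the height of the climb and the place of the top.

For the energies, unless the sentence names something else, read every energy as electronic energy at B3LYP-D3(BJ)/def2-SVP in the gas phase and every barrier as measured from the complex of the two partners. Look at N8 and C7, and at N3 and C1: the point at 5% of the stretch of the path in which the bonds change has an electronic energy at B3LYP-D3(BJ)/def2-SVP in the gas phase of 14.0 kcal/mol above the complex of the two partners, with 2.50 Å for N8-C7 (bond order 0.06), 2.53 Å for N3-C1 (0.06).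

Where does the transition state lie? The transition state lies at 42% of the stretch of the path in which the bonds change.

How high does it stand? The calculation gives a barrier of 22.7 kcal/mol above the complex of the two partners, in electronic energy at B3LYP-D3(BJ)/def2-SVP in the gas phase. Beside it stands a barrier of 27.0 kcal/mol above the complex of the two partners, in electronic energy at ωB97M-V/def2-TZVP//B3LYP-D3(BJ)/def2-SVP in the gas phase.

How far have the two forming bonds come at the transition state? At the transition state the two forming bonds stand, on average, at 35% of their change in bond order; under 40% counts as early and over 60% as late, so it is early; the per cent of the stretch measures something else, the place on the way. The path has a single stage.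

Now turn again to N8 and C7, and to N3 and C1: the point at 76% of the stretch of the path in which the bonds change has an electronic energy at B3LYP-D3(BJ)/def2-SVP in the gas phase of 10.1 kcal/mol above the complex of the two partners, with 1.86 Å for N8-C7 (bond order 0.69), 1.73 Å for N3-C1 (0.78).

From the point at 76% of that stretch the energy has 28.6 kcal/mol yet to fall to the minimum at the product end of the path. The step comes with a reaction energy that comes to -18.5 kcal/mol between the minima at the two ends of the path, in electronic energy at B3LYP-D3(BJ)/def2-SVP in the gas phase.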